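The drawing is the place to start: `O=C1CC[N+:6](=[CH2:5])[N-:2]1.[CH2:4]=[CH2:1]>>O=C1CC[N:6]2[CH2:5][CH2:4][CH2:1][N:2]12`. The first partner is built on a five-membered ring. In that ring N6 bears a positive charge and a methylene end, C5, joined to it by a double bond. Its neighbour N2 bears a negative charge and has the carbonyl group directly attached. The second partner is plain ethylene, C4 and C1, with nothing on either carbon. As drawn, from left to right, this step is a 1,3-dipolar cycloaddition of an azomethine imine to an alkene. Two bonds form, C5-C4 and N2-C1, while C5-N6 and C4-C1 each drop to a single bond.

The forecaster reasoned that the carbonyl group would spread the negative charge of N2 onto oxygen, and that this should make the ring partner less reactive. The forecaster thought ethylene would offer no electronic push, and that the barrier should come out a little raised. The forecaster expected a clearly downhill reaction, with two new sigma bonds formed and the separated charges gone.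

From here on, unless something else is named, an energy here is an electronic energy at ωB97M-V/def2-TZVP on geometries from B3LYP-D3(BJ)/def2-SVP in the gas phase and a barrier is counted from the separated molecules. The climb to the saddle point comes to a barrier of 9.4 kcal/mol above the separated molecules, in electronic energy at ωB97M-V/def2-TZVP//B3LYP-D3(BJ)/def2-SVP in the gas phase. The blind forecast of 15.0 kcal/mol for the barrier in electronic energy above the separated molecules at ωB97M-V/def2-TZVP//B3LYP-D3(BJ)/def2-SVP in the gas phase was 5.6 kcal/mol too high.

A chemist planning a reaction will meet other versions of this number. Adding zero-point energy gives a barrier of 11.5 kcal/mol above the separated molecules, in electronic energy with zero-point energy at ωB97M-V/def2-TZVP//B3LYP-D3(BJ)/def2-SVP in the gas phase. The enthalpy of activation is the heat content of the saddle point minus that of the separated molecules, with zero-point and thermal motion counted in. The calculation then has a barrier of 10.4 kcal/mol above the separated molecules, in enthalpy at ωB97M-V/def2-TZVP//B3LYP-D3(BJ)/def2-SVP in the gas phase. Next in line stands a barrier of 23.0 kcal/mol above the separated molecules, in free energy (harmonic, 1 atm) at ωB97M-V/def2-TZVP//B3LYP-D3(BJ)/def2-SVP in the gas phase. Handling the low modes another way brings a barrier of 22.8 kcal/mol above the separated molecules, in free energy (low modes after Grimme, 1 atm) at ωB97M-V/def2-TZVP//B3LYP-D3(BJ)/def2-SVP in the gas phase. Changing the standard state brings a barrier of 21.1 kcal/mol above the separated molecules, in free energy (harmonic, 1 M) at ωB97M-V/def2-TZVP//B3LYP-D3(BJ)/def2-SVP in the gas phase. With both changes made, the figure is a barrier of 20.9 kcal/mol above the separated molecules, in free energy (low modes after Grimme, 1 M) at ωB97M-V/def2-TZVP//B3LYP-D3(BJ)/def2-SVP in the gas phase.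

Now keep the geometries and change the method. With the saddle point and the minima on both sides kept as optimised at B3LYP-D3(BJ)/def2-SVP, the barrier in electronic energy above the separated molecules in the gas phase comes to 5.0 kcal/mol at B3LYP-D3(BJ)/def2-SVP, 8.9 kcal/mol at B3LYP-D3(BJ)/def2-TZVP, 7.7 kcal/mol at M06-2X/6-311+G(d,p), 6.3 kcal/mol at PBE0-D3(BJ)/def2-TZVP and 9.4 kcal/mol at ωB97M-V/def2-TZVP. Taking them one at a time, going from B3LYP-D3(BJ)/def2-SVP to B3LYP-D3(BJ)/def2-TZVP//B3LYP-D3(BJ)/def2-SVP, in electronic energy in the gas phase, raises the barrier, counted from the separated molecules, by 3.9 kcal/mol. Next, going from B3LYP-D3(BJ)/def2-SVP to M06-2X/6-311+G(d,p)//B3LYP-D3(BJ)/def2-SVP, in electronic energy in the gas phase, raises the barrier, counted from the separated molecules, by 2.7 kcal/mol. Finally, going from B3LYP-D3(BJ)/def2-SVP to PBE0-D3(BJ)/def2-TZVP//B3LYP-D3(BJ)/def2-SVP, in electronic energy in the gas phase, raises the barrier, counted from the separated molecules, by 1.3 kcal/mol.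

The step leads to the two-ring product. It closes with a reaction energy that comes to -37.9 kcal/mol between the minima at the two ends of the path, in electronic energy at B3LYP-D3(BJ)/def2-SVP in the gas phase. The path also has a reaction energy that comes to -40.7 kcal/mol between the minima at the two ends of the path, in electronic energy at ωB97M-V/def2-TZVP//B3LYP-D3(BJ)/def2-SVP in the gas phase. The separated molecules show a reaction energy that comes to -45.3 kcal/mol between the separate, relaxed molecules of the two sides, in electronic energy at ωB97M-V/def2-TZVP//B3LYP-D3(BJ)/def2-SVP in the gas phase. The blind forecast of -42.0 kcal/mol for the reaction energy in electronic energy between the separate, relaxed molecules of the two sides at ωB97M-V/def2-TZVP//B3LYP-D3(BJ)/def2-SVP in the gas phase was 3.3 kcal/mol too high.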